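`FC(F)(F)[C:2]1=[C:5](C(F)(F)F)[C@:9]2(c3ccncc3)O[C@H:7]1[CH:1]=[CH:8]2>>FC(F)(F)[c:2]1[c:5](C(F)(F)F)[c:9](-c2ccncc2)o[cH:7]1.[CH:8]#[CH:1]`

`FC(F)[C@@:9]12O[C@@H:7]([CH:1]=[CH:8]1)[C:2](C(F)(F)F)=[C:5]2C(F)(F)F>>FC(F)[c:9]1o[cH:7][c:2](C(F)(F)F)[c:5]1C(F)(F)F.[CH:8]#[CH:1]`

Read from left to right, both reactions drawn here are of one class: each is a retro-Diels-Alder loss of an alkyne from a 7-oxanorbornadiene to a furan.

The single change between the two structures is the group on C9: a pyridine ring joined through its carbon opposite the nitrogen in the 4-pyridyl member, and a carbon bearing two fluorines and one hydrogen in the difluoromethyl member. Everything else in the two reactants is the same. Each reactant is a bicycle built on a six-membered carbon ring of C9, C5, C2, C7, C1 and C8, with an oxygen bridging C9 and C7. C7 carries a hydrogen. The double bond C5=C2 carries one trifluoromethyl group on each carbon, and the double bond C1=C8 carries one hydrogen on each carbon. In both members two bonds break, C9-C8 and C7-C1, and no new bond forms between separate atoms. The varied group therefore sits directly on a reacting atom, C9, which loses a bond to C8. C1 and C8 leave as acetylene, with C1-C8 drawn as its triple bond. The other product is a five-membered furan ring of the oxygen, C9, C5, C2 and C7. In its drawn form C9-C5 and C2-C7 rise to double bonds, and C5-C2 drops to a single bond. C9 keeps its group in the furan, and the two trifluoromethyl groups stay on C5 and C2.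

No lower barrier is named where the two lie within 1.0 kcal/mol; one set of geometries, from B3LYP-D3(BJ)/def2-SVP, serves both kinds of energy, and the harmonic frequencies come from there too; the zero of both barriers is the reactant at its lowest located minimum; every barrier below is computed at B3LYP-D3(BJ)/def2-SVP in the gas phase; a free energy here means 298.15 K and an ideal gas at 1 atm for every molecule. The barriers in electronic energy are 34.0 kcal/mol for the 4-pyridyl member and 37.0 kcal/mol for the difluoromethyl member; between the two lies a gap of 3.0 kcal/mol, the 4-pyridyl member being the lower. In free energy the barrier is 31.2 kcal/mol for the 4-pyridyl member and 33.4 kcal/mol for the difluoromethyl member: the 4-pyridyl member has the lower barrier, by 2.2 kcal/mol. The 4-pyridyl member's barrier moves by -2.8 kcal/mol from electronic energy to free energy, the difluoromethyl member's by -3.6 kcal/mol; the gap between the two, counted as the difluoromethyl member's barrier less the 4-pyridyl member's, changes from +3.0 kcal/mol to +2.2 kcal/mol, by 0.8 kcal/mol. Across 202 counted pairs of 157 reactions in this class, a gap moves by 0.2 kcal/mol in the median where a barrier moves by 3.7 kcal/mol (sizes alone), and by 0.5 kcal/mol or less in eight pairs of ten; counted over the 95 pairs whose gap is called in electronic energy: the same order in free energy in 82, the other order in none, too close to call in 13; this pair is one of those counted. Should a further pair of this class come up, the gap in electronic energy carries over to free energy as it is, within 0.5 kcal/mol in eight cases of ten; a single barrier is another matter: its median move, 3.7 kcal/mol, is at least twice the gap's, 0.2 kcal/mol; the 0.5 kcal/mol comes from the spread of the gaps' moves and says nothing of the error of the harmonic treatment. With 0.8 kcal/mol, the move of this pair's gap lies beyond the allowance of 0.5 kcal/mol; the pair's order holds: the 4-pyridyl member has the lower barrier in electronic energy and in free energy.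

How often such an estimate holds was counted on some computed cases of the class; for further cases it may hold less often.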